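A: Read the two reactants as drawn: `C=C/[CH:3]=[CH:5]\[CH:9]=[CH:4]/[CH2:6]c1ccc(F)cc1` and `C=C/[CH:3]=[CH:5]\[CH:9]=[CH:4]/[CH2:6]CO`. Each has a chain of three conjugated double bonds that ends at C4, and next to C4 stands the saturated carbon C6, which carries H6. One member has a 4-fluorophenyl ring on C6, the other a hydroxymethyl group.

B: Where does that change sit relative to the reacting atoms?

A: On one of them: C6 is the carbon that loses H6. H6-C6 breaks and H6-C3 forms. C6-C4 rises to a double bond, C4-C9 drops to a single bond, C9-C5 rises to a double bond and C5-C3 drops to a single bond. The group stays on C6.

B: What would one expect from the structures?

A: The forecaster reasoned that C6 would lose its tetrahedral character on the way to the transition state. It reasoned that a ring on C6 could overlap with the developing orbital there and spread it out. The hydroxymethyl group should have no pi system to share with that orbital. The forecaster expected the 4-fluorophenyl member to have the lower barrier, and it guessed a gap of the size that swapping an alkyl group for an aryl group would bring. The level is ωB97M-V/def2-TZVP//B3LYP-D3(BJ)/def2-SVP in the gas phase and the energies are given in electronic energy, unless something else is named; a barrier is counted from the reactant at its lowest located minimum. On the direction of the effect, the blind forecast that the 4-fluorophenyl member would have the lower barrier holds: the barrier in electronic energy above the reactant at its lowest located minimum at ωB97M-V/def2-TZVP//B3LYP-D3(BJ)/def2-SVP in the gas phase for the hydroxymethyl member, 44.8 kcal/mol, is higher than that for the 4-fluorophenyl member, 39.0 kcal/mol. The blind forecast of 2.0 kcal/mol for the gap by which the 4-fluorophenyl member would lie below the other, both barriers taken in electronic energy above the reactant at its lowest located minimum at ωB97M-V/def2-TZVP//B3LYP-D3(BJ)/def2-SVP in the gas phase, came out 3.8 kcal/mol too small.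

B: How far apart do the two members sit?

A: In the calculation, the barrier in electronic energy above the reactant at its lowest located minimum at ωB97M-V/def2-TZVP//B3LYP-D3(BJ)/def2-SVP in the gas phase of the hydroxymethyl member lies 5.8 kcal/mol above that of the 4-fluorophenyl member.

B: Now the transition states. The group stands on C6. Which distances come next?

A: The two that place H6 in each member. H6-C6 at the transition state of the 4-fluorophenyl member, 1.42 Å, is shorter than H6-C3, 1.48 Å. H6-C3 at the transition state of the hydroxymethyl member, 1.47 Å, is longer than H6-C6, 1.43 Å.

B: And how evenly do the bonds change in each member?

A: Bond orders are Wiberg bond orders in the IAO basis, at B3LYP-D3(BJ)/def2-SVP. The two members are about the same in the H6-C3 distance, the H6-C6 distance, the mean share of their change in bond order that the two forming and breaking bonds have made and the synchronicity, all at the transition state. The transition state is central in both members.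

B: Where does each step end?

A: The calculation finds that the reaction energy in electronic energy between the separate, relaxed molecules of the two sides at ωB97M-V/def2-TZVP//B3LYP-D3(BJ)/def2-SVP in the gas phase for the 4-fluorophenyl member, 0.5 kcal/mol, is lower than that for the hydroxymethyl member, 4.4 kcal/mol.

B: What do the barriers look like at the level of the geometries?

A: In that case, the barrier in electronic energy above the reactant at its lowest located minimum at B3LYP-D3(BJ)/def2-SVP in the gas phase for the hydroxymethyl member, 43.0 kcal/mol, is higher than that for the 4-fluorophenyl member, 35.9 kcal/mol.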